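`CC(=O)[CH:7]=[N+:6]=[N-:3].COC(OC)[C:8](C)=[CH2:2]`

Student: What happens, bond by bond, when this diazo compound meets this alkene?

Tutor: Begin with the ring of five atoms in which the bonds change: C7, N6 and N3 from the diazo compound, C8 and C2 from the alkene. The step as drawn is `CC(=O)[CH:7]=[N+:6]=[N-:3].COC(OC)[C:8](C)=[CH2:2]>>COC(OC)[C@@:8]1(C)[C@@H:7](C(C)=O)[N:6]=[N:3][CH2:2]1`. As drawn, from left to right, this step is a 1,3-dipolar cycloaddition of a diazo compound to an alkene.

Now read the two molecules. In `CC(=O)[CH:7]=[N+:6]=[N-:3]`, C7 carries one hydrogen and a carbonyl group and is doubly bonded to N6; N6 bears a formal positive charge and is doubly bonded to N3, which bears a formal negative charge. In `[CH2:2]=[C:8](C)C(OC)OC`, C8 carries a methyl group and a carbon with two methoxy groups, and it is doubly bonded to the methylene end C2.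

In `COC(OC)[C@:8]1(C)[CH2:2][N:3]=[N:6][C@@H:7]1C(C)=O`, C7 is bonded to C8 and N3 to C2, so a ring of five atoms closes. Two bonds form, C7-C8 and N3-C2. C7-N6 drops to a single bond, and C8-C2 drops to a single bond too. N6-N3 is drawn double on both sides, and the formal charges on N6 and N3 are gone. What the drawing cannot tell is how the path runs between its two ends.

For the numbers along this path, unless something else is named, an energy here is an electronic energy at B3LYP-D3(BJ)/def2-SVP in the gas phase and a barrier is counted from the complex of the two partners. For the bonds, bond orders are Wiberg bond orders in the IAO basis.

Take C7-C8 and N3-C2 at a point on the path: the point at 23% of the stretch of the path in which the bonds change has an electronic energy at B3LYP-D3(BJ)/def2-SVP in the gas phase of 18.3 kcal/mol above the complex of the two partners, with 2.48 Å for C7-C8 (bond order 0.14), 2.33 Å for N3-C2 (0.16).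

Where does the transition state lie? 43% of the stretch of the path in which the bonds change lies before the transition state. At the transition state the two forming bonds stand, on average, at 37% of their change in bond order; under 40% counts as early and over 60% as late, so it is early; the per cent of the stretch measures something else, the place on the way. The carbonyl group on C7 is s-trans at the transition state.

How high does it stand? The computed climb comes out as a 22.1 kcal/mol barrier in electronic energy above the complex of the two partners at B3LYP-D3(BJ)/def2-SVP in the gas phase. Right beside it stands a 24.5 kcal/mol barrier in electronic energy above the complex of the two partners at ωB97M-V/def2-TZVP//B3LYP-D3(BJ)/def2-SVP in the gas phase.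

Do C7-C8 and N3-C2 change together or one after the other? Along the path N3-C2 and C7-C8 change together. At the transition state, N3-C2 and C7-C8 are about equally far along. Bond by bond, C7-C8 has made half of its change by 53% of the stretch of the path in which the bonds change, and N3-C2 has made half of its change by 52% of that stretch. Along the path the bonds change in one stage.

Look again at C7-C8 and N3-C2: the point at 98% of the stretch of the path in which the bonds change has an electronic energy at B3LYP-D3(BJ)/def2-SVP in the gas phase of 9.2 kcal/mol below the complex of the two partners, with 1.70 Å for C7-C8 (bond order 0.89), 1.58 Å for N3-C2 (0.94).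

The point at 98% of that stretch is not the path's end: its energy stands 8.1 kcal/mol above the minimum at the product end of the path. The calculation gives a reaction energy of -17.3 kcal/mol in electronic energy between the minima at the two ends of the path at B3LYP-D3(BJ)/def2-SVP in the gas phase. B3LYP-D3(BJ)/def2-SVP puts this step's reaction energy too high: on the same geometries ωB97M-V/def2-TZVP gives -25.4 kcal/mol.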